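`CC(C)(C)OC(=O)[CH:1]=[N+:6]=[N-:9].Cl[C:7]#[CH:4]`

On the diazo side, C1 carries one hydrogen and a tert-butyl ester group, attached through its carbonyl carbon, and is doubly bonded to the central nitrogen N6, which is doubly bonded in turn to the terminal nitrogen N9; N6 bears a formal positive charge and N9 a formal negative one. On the alkyne side, C7 carries a chlorine atom and C4 carries a hydrogen. The reactants are `CC(C)(C)OC(=O)C=[N+]=[N-]` and `C#CCl`, and the step as drawn is `CC(C)(C)OC(=O)[CH:1]=[N+:6]=[N-:9].Cl[C:7]#[CH:4]>>CC(C)(C)OC(=O)[C@H:1]1[N:6]=[N:9][C:7](Cl)=[CH:4]1`. The step drawn here, read from left to right, is a 1,3-dipolar cycloaddition of a diazo compound to an alkyne. The product, `CC(C)(C)OC(=O)[C@@H:1]1[CH:4]=[C:7](Cl)[N:9]=[N:6]1`, is a ring of five atoms with two neighbouring nitrogens and no formal charges. Two bonds form: C1-C4 joins the diazo carbon to the hydrogen-bearing alkyne carbon, and N9-C7 joins the terminal nitrogen to the chlorine-bearing alkyne carbon. C1-N6 drops to a single bond, and C4-C7 drops from a triple to a double bond. No pair of bonded atoms comes apart. In the product, C1 is bonded to N6, C4, the carbonyl carbon and hydrogen, and it is drawn as a stereocentre of one configuration. Reaction energies are differences between the separate, relaxed molecules of the two sides; the geometries come from B3LYP-D3(BJ)/def2-SVP and stay the same at both levels; all energies are electronic energies in the gas phase. From M06-2X/def2-TZVP to ωB97M-V/def2-TZVP this step's reaction energy goes from -47.4 kcal/mol to -53.5 kcal/mol; the shift is -6.1 kcal/mol. Over 479 counted steps of this class, shifts run from -6.2 kcal/mol to -4.4 kcal/mol in eight cases of ten, with a median of -5.3 kcal/mol; this step is among those counted and lies inside that span. On a further step of the class, take 5.3 kcal/mol off its reaction energy at M06-2X/def2-TZVP to estimate the one at ωB97M-V/def2-TZVP, with a margin of 0.9 kcal/mol, that span's farthest reach from its median; it is the shift's spread that the margin measures: how near either level comes to the true value is another matter. Worked on this step, -47.4 kcal/mol less 5.3 kcal/mol makes -52.7 kcal/mol, against -53.5 kcal/mol at ωB97M-V/def2-TZVP, 0.8 kcal/mol away, inside the margin.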